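What becomes of this step's barrier between two kinds of calculation, and what do I allow for on a next step of its sort?

Take the drawing first, `C[c:6]1[n:9]o[c:1](N)[c:2]1C>>C[C:6]1=[C:2](C)[C@@:1]2(N)O[N:9]12`: an amino group sits on C1, a methyl group on C2 and another on C6, while N9 carries no substituent and has the ring oxygen as a neighbour. This step is classed by the bonds that change in it: a carbon-nitrogen bond forms, an aromatic carbon-carbon bond becomes a double bond, an aromatic carbon-carbon bond becomes a single bond, an aromatic carbon-nitrogen bond becomes a single bond, an aromatic carbon-oxygen bond becomes a single bond and an aromatic nitrogen-oxygen bond becomes a single bond; the other members are steps that start from one molecule, taken from two public data sets and computed anew, that share this pattern. Membership goes by the changing bonds and by which of them share an atom, not by what else the molecule bears; the largest member has 10 non-hydrogen atoms.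

Now let us go through the step slowly. The reactant is an isoxazole, a five-membered aromatic ring of C1, C2, C6, N9 and one oxygen, and that oxygen stands between C1 and N9. C1-N9 forms, joining the two atoms on either side of the oxygen. C1-C2 drops to a single bond. C6-C2 rises to a double bond. C6-N9 drops to a single bond. The product is a fused bicycle in which the new bond is shared by two rings: a three-membered ring closed by the oxygen, and a four-membered ring that holds the new double bond. C1 now bears the amino group, the oxygen, N9 and C2, and it is a stereocentre as drawn. N9 bears C1, C6 and the oxygen. C2 and C6 are the two methyl-bearing ends of the double bond.

The geometries come from B3LYP-D3(BJ)/def2-SVP; the barriers, electronic energies in the gas phase, count from the minimum at the reactant end of the path. Between M06-2X/def2-TZVP and ωB97M-V/def2-TZVP this step's barrier moves by -1.5 kcal/mol: from 77.7 kcal/mol to 76.2 kcal/mol. The class's own record, 33 steps computed alike: a median move of -1.3 kcal/mol, eight of ten from -1.9 kcal/mol to -1.1 kcal/mol: this step lies inside that span. A next step of this class computed alike: its barrier at M06-2X/def2-TZVP plus the class's median, give or take 0.6 kcal/mol, is what to expect at ωB97M-V/def2-TZVP: it held in eight of ten or more of these steps. This step itself: 77.7 kcal/mol at M06-2X/def2-TZVP against 76.2 kcal/mol at ωB97M-V/def2-TZVP, 1.5 kcal/mol apart; with the median added 76.4 kcal/mol, 0.2 kcal/mol apart: within the allowance. The 33 steps counted include this step.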